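`CC(=O)O[C:6]1=[CH:4][C:7](=O)[C@@H:9]1F`

Ring opening: start from the bonds. C7-C9 breaks, and that is the one bond lost; nothing new forms as a separate bond. Around the rest of the ring the orders shift: C7-C4 rises to a double bond, C6-C9 rises to a double bond, and C4-C6 drops to a single bond.

The starting structure is a four-membered ring with one carbon-carbon double bond and a ketone. With labels it is `CC(=O)O[C:6]1=[CH:4][C:7](=O)[C@@H:9]1F`. C7 is the carbonyl carbon, C6 carries the acetoxy group through oxygen, C4 carries a hydrogen, and C9 carries the fluorine and a hydrogen. With C7-C9 broken the ring is gone: C7 ends as the ketene carbon, joined to C4 and to its oxygen, and C9 ends as the fluorine-bearing carbon of a new alkene with C6.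

That new alkene is where the fork lies. Both paths have the same list of bonds, and they go by the name of the alkene geometry at C6-C9. The fluorine on C9 and the acetoxy group on C6 stand in one relation across that double bond on the E-alkene path and in the other relation on the Z-alkene path. The E-alkene path is `CC(=O)O[C:6]1=[CH:4][C:7](=O)[C@@H:9]1F>>CC(=O)O/[C:6]([CH:4]=[C:7]=O)=[CH:9]/F`. The Z-alkene path is `CC(=O)O[C:6]1=[CH:4][C:7](=O)[C@H:9]1F>>CC(=O)O/[C:6]([CH:4]=[C:7]=O)=[CH:9]\F`. The two starting rings are drawn as mirror images, but either enantiomer can take either path.

Open questions for later me. How do the two open chains compare in energy with the ring? How high is each saddle point above the ring? Where along the path does each one sit? What do the charges at the two ends of the breaking bond look like at each saddle point?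

Convention before any energy: energies are given in electronic energy at ωB97M-V/def2-TZVP//B3LYP-D3(BJ)/def2-SVP in the gas phase, unless something else is named, and a barrier is counted from the reactant at its lowest located minimum.

Start with the open chains at the end of each path. The reaction energy in electronic energy between the separate, relaxed molecules of the two sides at ωB97M-V/def2-TZVP//B3LYP-D3(BJ)/def2-SVP in the gas phase on the Z-alkene path, 3.8 kcal/mol, and that on the E-alkene path, 3.1 kcal/mol, are about the same.

Now the saddle points. On each path the structure gets from the closed ring to the chain through one transition state, with C7-C9 as the bond that gives way and the three order changes in the same step. Setting the two paths side by side at the transition state, from the Z-alkene path to the E-alkene path the barrier in electronic energy above the reactant at its lowest located minimum at ωB97M-V/def2-TZVP//B3LYP-D3(BJ)/def2-SVP in the gas phase goes up by 10.0 kcal/mol, from 25.9 kcal/mol to 35.9 kcal/mol. Verdict on the fork: the Z-alkene path is favoured over the E-alkene path, of the paths computed.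

What sets the two saddle points apart? Two questions remain here, position and charge. For reading them, by bond order is meant the Wiberg bond order in the IAO basis, by charge the IAO charge, at B3LYP-D3(BJ)/def2-SVP. On position, the E-alkene transition state is late, and the Z-alkene transition state is central. On charge, take C7, the carbonyl carbon at one end of the breaking bond: the calculation has 0.40 e on C7 at the E-alkene transition state and 0.38 e on C7 at the Z-alkene transition state. At C9, the fluorine-bearing end of that bond, the charge on C9 at the Z-alkene transition state, 0.04 e, and that at the E-alkene transition state, 0.03 e, are about the same.

Last, for comparison, the barrier in electronic energy above the reactant at its lowest located minimum at B3LYP-D3(BJ)/def2-SVP in the gas phase on the Z-alkene path, 21.9 kcal/mol, is lower than that on the E-alkene path, 31.7 kcal/mol.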